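In the reactant `C[C:5]#[C:4][CH2:9][O:2][S@:7](=O)Cc1ccccc1`, the sulfur atom S7 carries a benzyl group and a doubly bonded oxygen, and its third bond runs to O2. O2 sits on the methylene carbon C9, C9 sits on the alkyne carbon C4, and the other alkyne carbon, C5, bears a methyl group. S7 and C5 are thus linked through the chain O2, C9 and C4. In the product `C[C:5](=[C:4]=[CH2:9])[S:7](=O)(Cc1ccccc1)=[O:2]`, S7 sits on C5, which still bears the methyl group; C5 is double-bonded to C4, C4 is double-bonded to the terminal methylene carbon C9, and O2 is a doubly bonded oxygen on S7. The benzyl group stays on S7, and the unlabelled oxygen stays doubly bonded to it. S7 has three neighbours on the left of the arrow and four on the right, while C4 stands between C5 and C9 on both sides. The step drawn here, read from left to right, is a [2,3] rearrangement of a propargyl sulfinate to an allenyl sulfone.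

As drawn, C5-S7 forms and C9-O2 breaks. In the same step, C5-C4 drops to a double bond, C4-C9 rises to a double bond and O2-S7 rises to a double bond. The reacting atoms form a ring of five atoms at the transition state: C5, C4, C9, O2 and S7. The path runs in one stage.

For the path, unless the sentence names something else, read every energy as electronic energy at B3LYP-D3(BJ)/def2-SVP in the gas phase and every barrier as measured from the minimum at the reactant end of the path. Throughout, by bond order is meant the Wiberg bond order in the IAO basis. The atoms to watch are C5 and S7, which are to bond, and C9 and O2, which are to part. The point at 3% of the stretch of the path in which the bonds change has an electronic energy at B3LYP-D3(BJ)/def2-SVP in the gas phase of 20.7 kcal/mol above the minimum at the reactant end of the path, with 2.57 Å for C5-S7 (bond order 0.06), 1.48 Å for C9-O2 (0.89).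

Where does the transition state lie? The transition state is reached at 36% of the stretch of the path in which the bonds change. How far have the forming and breaking bonds come there? At the transition state the two forming and breaking bonds stand, on average, at 46% of their change in bond order; under 40% counts as early and over 60% as late, so it is central; the per cent of the stretch measures something else, the place on the way. How high is the barrier? The calculation finds a barrier of 34.8 kcal/mol in electronic energy above the minimum at the reactant end of the path at B3LYP-D3(BJ)/def2-SVP in the gas phase, and beside it a barrier of 34.4 kcal/mol in electronic energy above the minimum at the reactant end of the path at ωB97M-V/def2-TZVP//B3LYP-D3(BJ)/def2-SVP in the gas phase.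

At that saddle point the atoms to read are again C5 with S7 and C9 with O2. The point at 36% of the stretch of the path in which the bonds change has an electronic energy at B3LYP-D3(BJ)/def2-SVP in the gas phase of 34.8 kcal/mol above the minimum at the reactant end of the path, with 2.34 Å for C5-S7 (bond order 0.29), 1.92 Å for C9-O2 (0.45). The path goes on beyond the point at 36% of that stretch: the energy there is still 35.3 kcal/mol above the minimum at the product end of the path. The calculation gives a reaction energy of -0.5 kcal/mol in electronic energy between the minima at the two ends of the path at B3LYP-D3(BJ)/def2-SVP in the gas phase. A basis as small as def2-SVP describes oxidised sulfur poorly. B3LYP-D3(BJ)/def2-SVP puts this step's reaction energy too high: on the same geometries ωB97M-V/def2-TZVP gives -12.2 kcal/mol.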